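How high is the barrier when one ring of this compound swings past the other? Here is the drawing: `[c:4]1(-[c:5]2[cH:8]ccc[c:6]2[CH2:11]OC)[c:7](n(-c2ccccc2)n[c:1]1[CH3:2])[O:3][CH3:10]`. The bond C5-C4 is the joint, with a benzene ring on the C5 end and a pyrazole ring on the C4 end. The pyrazole also carries a phenyl group on one of its nitrogens, and that group stays out of this story. The origin of both geometries and energies is OrbMol v2, a neural network potential. Everything below comes from a single path traced across that joint. The motion is the passage of two linked aromatic rings through a common plane. Now look at what has to get past what. Of the four atoms beside the axis, C8 bears a hydrogen, C6 bears a methylene carbon, C7 bears a methoxy group and C1 bears a methyl group. The methylene carbon also bears an oxygen with a methyl group on it, and the named hydrogens to watch are H11 on that methylene carbon, H2 on the pyrazole methyl and H8 on C8. Only this passage was computed, not the one that brings C6 past C1.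

The drawing leaves several questions open. How far does the angle between the rings travel? Which atoms face each other at the top of the climb? Which contacts get tightest there? Does the joint give way, and does anything else move with it? And does the molecule end level with where it began?

Now the answers, shape before energy. The twist of one ring against the other moves from about 85° through 2° at the transition state to about 55°. At the transition state C6 faces C7 and C8 faces C1. The torsion C6-C5-C4-C1 measures -178° in the transition state. Next come the hydrogens I flagged. On the edge where C6 faces C7, the closest contact at the saddle point is H11···O3 at 2.12 Å. Where C8 passes C1, H8···H2 closes to 1.98 Å at the saddle. The joint itself is the next thing to read. The angle C8-C5-C4 passes from 120° in the form it leaves to 116° at the saddle point and to 117° in the form it reaches. C5-C4 stands at 1.50 Å at the saddle, against 1.48 Å in the form it leaves and 1.48 Å in the form it reaches. One further movement belongs to this passage, on the pyrazole side. C7-O3 turns as well on the way.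

For the energies, a word on where they come from. The potential was built to copy ωB97M-V/def2-TZVPD. Read the figures below on this footing. Barriers count from the first minimum, in gas-phase electronic energy, if nothing else is said. The climb passes through a saddle point 12.4 kcal/mol above the start in electronic energy, and the same climb carries a free energy barrier of 14.7 kcal/mol at 298 K (low modes treated after Grimme). The path began from a single starting conformer. The form it reaches then sits behind a barrier of 10.3 kcal/mol in electronic energy for the way back. Counted from the start, the final form is 2.1 kcal/mol higher in electronic energy. In free energy at 298 K the end lies at 2.3 kcal/mol against the start.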